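`CC(C)[C:7]#[N+:3][C-:2](C)[CH:4]=[C:5](C)[CH3:9]>>CC(C)/[CH:7]=[N:3]/[C:2](C)=[CH:4]\[C:5](C)=[CH2:9]`

`C[C:5]([CH3:9])=[CH:4][C-:2](C)[N+:3]#[C:7]C#N>>C[C:5](=[CH2:9])/[CH:4]=[C:2](C)\[N:3]=[CH:7]\C#N`

The two reactions drawn here belong to one class: read from left to right, each is a [1,6] shift of hydrogen from a methyl group, cis to the dipole on the far carbon of the vinyl group, to the nitrile carbon of a C-vinyl nitrile ylide, giving a 2-azatriene.

Both reactions share one skeleton and one set of reacting atoms. In each reactant the chain runs from C7 through N3 and C2 to C4 and C5. C7 is triply bonded to N3, which bears the formal positive charge; C2, which bears the formal negative charge and a methyl group, is joined to N3 and to C4. C4 carries one hydrogen and is double-bonded to C5, and C5 carries two methyl groups, one of which is C9 with its hydrogen H9. In the isopropyl member and the cyano member alike, H9-C9 breaks and H9-C7 forms. C9-C5 rises to a double bond, C5-C4 drops to a single bond, and C4-C2 rises to a double bond. Each product is an uncharged open chain in which C7 bears the former H9 and is double-bonded to N3, and in which C4-C2 and C9-C5 are double bonds. The one group that is changed stands on C7: an isopropyl group in the isopropyl member, a cyano group in the cyano member. It sits directly on the atom that gains the new bond to H9.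

A barrier means, for both members, the height above the reactant at its lowest located minimum; all barriers here come from one level, B3LYP-D3(BJ)/def2-SVP, in the gas phase; no structure is optimised anew for the other kind of energy: geometries and harmonic frequencies are those of B3LYP-D3(BJ)/def2-SVP; at 1.0 kcal/mol or less a gap counts as too close to call; for the free energies every molecule counts as an ideal gas at 1 atm and 298.15 K.

The isopropyl member's barrier stands at 10.8 kcal/mol and the cyano member's at 13.2 kcal/mol in electronic energy; between the two lies a gap of 2.4 kcal/mol, the isopropyl member being the lower.

In free energy the barrier is 9.7 kcal/mol for the isopropyl member and 11.8 kcal/mol for the cyano member; the gap is 2.1 kcal/mol, and the lower barrier is the isopropyl member's.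

With the change of the kind of energy the isopropyl member's barrier moves by -1.1 kcal/mol and the cyano member's by -1.4 kcal/mol: the gap (the cyano member's barrier less the isopropyl member's) goes from +2.4 kcal/mol to +2.1 kcal/mol and so moves by 0.3 kcal/mol.

With 123 pairs of 113 reactions of this class counted, the sizes of the moves have these medians: 0.7 kcal/mol for a barrier, 0.3 kcal/mol for a gap; for eight of ten gaps the move is 0.8 kcal/mol or less; the order that is called in electronic energy, in 40 pairs, stands in free energy in 30, is turned round in none and is too close to call in 10; the class's count takes in this pair too.

When a further pair of the class is taken up, the gap in free energy is usually found within 0.8 kcal/mol of the gap in electronic energy; against a gap's 0.3 kcal/mol, a barrier's own median move is 0.7 kcal/mol: twice as much or more; the 0.8 kcal/mol comes from the spread of the gaps' moves and says nothing of the error of the harmonic treatment.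

Worked on this pair: a move of 0.3 kcal/mol, within the allowance of 0.8 kcal/mol; the isopropyl member has the lower barrier in electronic energy and in free energy alike: the order holds.

How often such an estimate holds was counted on some computed cases of the class; for further cases it may hold less often.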